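Two groups sit on the six-membered ring of the reactant in `Fc1ccc(-c2cn[c:8]([N:7]=[N+:4]=[N-:9])[n:3]c2)cc1>>Fc1ccc(-c2cn[c:8]3[n:7][n:4][n:9][n:3]3c2)cc1`: an azido group on C8, and a para-fluorophenyl group on the ring carbon across from C8. As drawn, from left to right, this step is an azide-tetrazole ring closure.

The reactant `[N-:9]=[N+:4]=[N:7][c:8]1ncc(-c2ccc(F)cc2)c[n:3]1` is a pyrimidine. Its ring holds four carbons and two nitrogens, and the two nitrogens, N3 and an unlabelled atom, are both bonded directly to C8. C8 stands between these ring nitrogens and bears N7 as its third neighbour. N7 opens the azido chain: it is bonded to C8 and to N4, N4 is bonded to N7 and to N9, and N9 is the end of the chain. As drawn, N4 carries a formal positive charge and N9 a formal negative charge, and the molecule as a whole is neutral. N3 has two neighbours in the reactant, C8 and a ring carbon that bears hydrogen. That ring carbon is bonded in turn to the carbon that holds the aryl group, which places the aryl group on an atom two bonds from N3 and three bonds from C8. The fluorine stands on the outer ring, para to the bond that links the two rings.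

In the product `Fc1ccc(-c2cn[c:8]3[n:7][n:4][n:9][n:3]3c2)cc1`, the end of the chain has closed onto the ring nitrogen beside C8. N3-N9 forms, and it is the one new bond of the step. No bond is drawn as broken: C8-N7 and N4-N9 stand on both sides of the arrow. The product carries a five-membered ring fused to the six-membered ring. The atoms of this new ring are C8, N7, N4, N9 and N3, and the two rings share C8 and N3. N3 now has three neighbours, and the drawing of the product shows no formal charges. Reactant and product are isomers, and the para-fluorophenyl group appears on both sides as it was.

A bond's progress is the share made of its change in Wiberg bond order from end to end of the path; the energies, electronic, in the gas phase, at B3LYP-D3(BJ)/def2-SVP, count from the minimum at the reactant end of the path. 24.9 kcal/mol up to the saddle point, +6.3 kcal/mol from end to end of the path. At the saddle point N3-N9 measures 1.93 Å (bond order 0.48). The 382 steps of its class, computed alike, have a median of 36% for how far the forming bond has come at the saddle point, and eight of ten lie between 23% and 39%; here it is 39%: this step lies at the upper edge of that span. Of these steps the half with a reaction energy of +0.9 kcal/mol or under has its saddle points at a median of 25%, the other half at 38%: in this class the bonds have come less far at the saddle points of the steps with the lower reaction energies; this step is of the half with the higher reaction energies. Taken class by class, 87 classes computed alike: the classes' saddle points lie at a median of 27% in the third with the most downhill median reaction energies (-107.9 kcal/mol to -31.5 kcal/mol), 39% in the middle third, 51% in the third at the uphill end (-9.5 kcal/mol to +39.7 kcal/mol); this step's class, at +0.9 kcal/mol, belongs to the last third; for related steps textbooks know this direction, the more downhill the earlier the saddle point, as the Hammond postulate. At the more reliable ωB97M-V/def2-TZVP the median reaction energy for this step's class would be about -5 kcal/mol in place of +0.9 kcal/mol, so over half of the steps counted for it are downhill, not uphill.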